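As drawn in `[H]/[N:1]=[CH:2]/[C:5](C)=[CH:3]\[OH:4].C=[CH:10]O>>C=[C:10](O)[CH:3]([OH:4])/[C:5](C)=[CH:2]\[NH2:1]`, C3 carries the hydroxyl group on O4 and one hydrogen, its neighbour C5 carries a methyl group, and C10 carries a hydroxyl group, the hydrogen H10 and a methylene end. This step is classed by the bonds that change in it: a carbon-carbon bond forms, a hydrogen-nitrogen bond forms, a carbon-hydrogen bond breaks, a carbon-carbon single bond becomes a double bond, a carbon-carbon double bond becomes a single bond and a carbon-nitrogen double bond becomes a single bond; the other members are steps that start from two molecules, taken from a public data set and computed anew, that share this pattern. The class takes in which changing bonds share an atom and leaves out all else in a structure; in size the members go up to 9 non-hydrogen atoms.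

The molecule `[H]/[N:1]=[CH:2]/[C:5](C)=[CH:3]\[OH:4]` is an imine: N1 bears one hydrogen and a double bond to C2, C2 is joined by a single bond to C5, and C5 ends the chain with its double bond to C3. Its partner `C=[CH:10]O` is vinyl alcohol, in which C10 is the hydroxyl-bearing carbon of the double bond. Between these two molecules C3-C10 forms, C10-H10 breaks and N1-H10 forms in the same step. N1-C2 drops to a single bond, and C3-C5 drops to a single bond. C5-C2 rises to a double bond. At the saddle point, six of the seven named atoms form a ring and the other labelled atom lies outside it. In the product `C=[C:10](O)[CH:3]([OH:4])/[C:5](C)=[CH:2]\[NH2:1]`, C3 bears C10 as a new neighbour, C10 bears C3 in the place of H10, and N1 is an amino group with two hydrogens on C2.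

The two barriers are taken from the separated molecules; one level serves throughout, B3LYP-D3(BJ)/def2-SVP in the gas phase, for geometries and harmonic frequencies too; in this class two molecules meet at the saddle point. A barrier with zero-point energy is the electronic barrier plus the change in the energy that vibrations retain at absolute zero. With zero-point energy the barrier of this step reads 47.6 kcal/mol, in electronic energy 49.3 kcal/mol: they differ by the correction, -1.7 kcal/mol. Four in five of 48 counted steps of the class show a correction from -2.0 kcal/mol to -0.3 kcal/mol, median -1.2 kcal/mol; this step's correction lies inside that range. On a further step of the class take 1.2 kcal/mol off the electronic barrier and keep a margin of 0.9 kcal/mol: that held in at least four of five counted steps. The rule's answer for this step is 48.1 kcal/mol, the calculated barrier 47.6 kcal/mol; they part by 0.5 kcal/mol: inside the margin.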